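Question: for the reaction `C[C@H:6]([C:8](C1CC1)=[O:2])[Si:5](C)(C)C>>C/[CH:6]=[C:8](/C1CC1)[O:2][Si:5](C)(C)C`, which bonds change, how high is the barrier, and where on the path does the transition state lie?

The answer starts from the drawing. On the left, C6 carries a hydrogen, a methyl group and Si5, and it is drawn as a stereocentre. Its neighbour C8 carries the cyclopropyl group and is double-bonded to O2. Si5 bears three methyl groups, and these remain on Si5 on both sides of the arrow. The cyclopropyl group is a ring of three carbon atoms. On the right, Si5 sits on O2, and C6 and C8 are joined by a double bond. The step drawn here, read from left to right, is a 1,3-shift of a silyl group from carbon to oxygen. Si5-O2 forms and Si5-C6 breaks, while C8-O2 drops to a single bond and C6-C8 rises to a double bond.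

From these structures the forecaster expected silicon to bridge C6 and O2 in a single stage, through one transition state and with no intermediate. It reasoned that Si5-O2 should change before Si5-C6, since the affinity of silicon for oxygen should drive the step. The forecaster expected an early transition state because the step should release much energy and oxygen should engage early. The forecaster also guessed a value for the barrier, and it reasoned that the methyl and cyclopropyl groups should lower it somewhat.

Two definitions come before the path. By bond order is meant the Wiberg bond order in the IAO basis. Barriers are counted from the minimum at the reactant end of the path; unless something else is named they are given in electronic energy, in the gas phase, at B3LYP-D3(BJ)/def2-SVP.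

Start with the distances Si5-O2 and Si5-C6. 26% into the stretch of the path in which the bonds change, the electronic energy at B3LYP-D3(BJ)/def2-SVP in the gas phase stands at 27.9 kcal/mol above the minimum at the reactant end of the path; Si5-O2 is 2.19 Å long (bond order 0.19), Si5-C6 is 2.07 Å long (0.66).

Where does the transition state lie? The transition state comes at 52% of the stretch of the path in which the bonds change. The blind forecast that the transition state would be early does not hold: judged by how far the bond changes have come at the transition state, 54% on average (under 40% early, over 60% late), the transition state is central; the per cent of the stretch says where it lies on the way, which is another measure.

How high is the barrier? The calculation gives a barrier of 33.9 kcal/mol in electronic energy above the minimum at the reactant end of the path at ωB97M-V/def2-TZVP//B3LYP-D3(BJ)/def2-SVP in the gas phase. On the path itself the climb comes out as a barrier of 37.4 kcal/mol in electronic energy above the minimum at the reactant end of the path at B3LYP-D3(BJ)/def2-SVP in the gas phase. The blind forecast of 31.0 kcal/mol for the barrier in electronic energy above the minimum at the reactant end of the path at B3LYP-D3(BJ)/def2-SVP in the gas phase was 6.4 kcal/mol too low.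

Do the two bonds at silicon change together or one after the other? Si5-O2 is half changed at 51% of the stretch of the path in which the bonds change, and Si5-C6 is half changed at 48% of that stretch. The blind forecast that Si5-O2 would change before Si5-C6 along the path stays open: the calculation does not settle it.

Now the course of the bond changes as a whole. The forecast that the path would run in one stage holds: along the path the bonds change in one stage.

Look again at Si5-O2 and Si5-C6. 98% into the stretch of the path in which the bonds change, the electronic energy at B3LYP-D3(BJ)/def2-SVP in the gas phase stands at 15.4 kcal/mol above the minimum at the reactant end of the path; Si5-O2 is 1.75 Å long (bond order 0.68), Si5-C6 is 2.87 Å long (0.02). The point at 98% of that stretch is not the path's end: its energy stands 22.5 kcal/mol above the minimum at the product end of the path. The step has a reaction energy in electronic energy between the minima at the two ends of the path at B3LYP-D3(BJ)/def2-SVP in the gas phase that comes to -7.1 kcal/mol.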